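Student: Where does the transition state of `C1CC1[S-:3].CC(C)(C)[S:1][S:5]C>>C[S:5][S:3]C1CC1.CC(C)(C)[S-:1]` lie between its two ends, and how high is it?

Tutor: Let us take it slowly and read the drawing before we touch any energy. On the left of the arrow, partner A is `[S-:3]C1CC1`, which bears S3, and partner B is `C[S:5][S:1]C(C)(C)C`, which bears S1 and S5. As drawn, from left to right, this step is a thiol-disulfide exchange, in which a thiolate attacks one sulfur of a disulfide and the other sulfur leaves as a thiolate. This calculation treats one thiolate anion and one disulfide in a continuum model of the solvent, with no explicit solvent molecule and with no thiol or added base.

Now look at the groups around the reacting atoms. Partner A has a three-membered carbon ring. That ring carries S3, which bears the formal negative charge. In partner B, S5 carries a methyl group, S1 carries a tert-butyl group, and the two sulfurs are joined to each other. On the left, S5 is bonded to S1; on the right, S5 is bonded to S3, and S1 bears the formal negative charge. So S3-S5 forms and S5-S1 breaks, while S5 keeps its methyl group.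

What are the lengths of these two bonds along the path? The bond that breaks begins as S5-S1 at 2.09 Å at the reactant end of the path, and the new bond ends as S3-S5 at 2.09 Å at the product end of the path. Between those ends, the optimised saddle point has S3-S5 at 2.40 Å and S5-S1 at 2.62 Å at the transition state. It is a true saddle point, with a single imaginary frequency of 140i cm-1.

How far has each bond come by then? By bond order is meant the Wiberg bond order in the IAO basis, by charge the IAO charge, at B3LYP-D3(BJ)/ma-def2-SVP (with p functions on hydrogen). S3-S5 has covered 59% of the way to its product bond order at the transition state, and S5-S1 has covered 61% of the way to its product bond order. That brings us to your first question: on average the two forming and breaking bonds stand at 60% of their change in bond order, and the transition state is central.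

Which partner supplies the electrons on the way to that point? Partner A has given up 0.60 e of charge at the transition state, and partner B has taken up 0.60 e of charge at the transition state.

Before the height itself, ask what it costs to bend each partner into its shape at the saddle point. Energies are given in electronic energy with zero-point energy at ωB97M-V/def2-TZVP//B3LYP-D3(BJ)/ma-def2-SVP (with p functions on hydrogen) in a conductor-like polarizable continuum model of water and a barrier is counted from the complex of the two partners, unless something else is named; the geometries were optimised in that medium too. For the bending, the electronic distortion energy of partner B at B3LYP-D3(BJ)/ma-def2-SVP (with p functions on hydrogen) in a conductor-like polarizable continuum model of water, 24.3 kcal/mol, is larger than that of partner A, 0.3 kcal/mol. Set against that cost is an electronic interaction energy of -20.5 kcal/mol between the two distorted partners at the transition state at B3LYP-D3(BJ)/ma-def2-SVP (with p functions on hydrogen) in a conductor-like polarizable continuum model of water.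

Now your second question: how high is the step? The calculation puts the climb at a 15.1 kcal/mol barrier at ωB97M-V/def2-TZVP//B3LYP-D3(BJ)/ma-def2-SVP (with p functions on hydrogen) in a conductor-like polarizable continuum model of water, in electronic energy with zero-point energy, above the complex of the two partners.

And where does the step end, once S1 has departed as the new thiolate? Its end point comes at a 3.5 kcal/mol reaction energy at ωB97M-V/def2-TZVP//B3LYP-D3(BJ)/ma-def2-SVP (with p functions on hydrogen) in a conductor-like polarizable continuum model of water, in electronic energy with zero-point energy, between the minima at the two ends of the path.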